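Notes to self on this step. The bonds that change in `CC(=O)[N-:6][N+:7](C)=[CH2:5].CO[C:1]#[C:4]C>>CO[C:1]1=[C:4](C)[CH2:5][N:7](C)[N:6]1C(C)=O`: C5-C4 and N6-C1 are the two that form, and no bond breaks outright. C5-N7 drops to a single bond. C4-C1 is a triple bond on the left of the arrow and a double bond on the right.

Now the partners, one at a time. Take `[CH2:5]=[N+:7](C)[N-:6]C(C)=O`. Its reacting atoms make a chain of three: C5 is a methylene end, double-bonded to N7; N7 bears a methyl group and a formal plus charge; N6, singly bonded to N7, bears an acetyl group and a formal minus charge. So the chain has a carbon at one end and a nitrogen at the other. The second partner, `C[C:4]#[C:1]OC`, is a short alkyne. C1 bears a methoxy group through its oxygen, C4 bears a methyl group, and the triple bond joins the two.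

Which end of the chain goes to which carbon of the alkyne? The drawn product `CO[C:1]1=[C:4](C)[CH2:5][N:7](C)[N:6]1C(C)=O` answers that: the methylene carbon C5 is bonded to C4, the carbon with the methyl group, and N6 is bonded to C1, the carbon with the methoxy group. Going round the product gives a ring of five atoms, in the order C1, C4, C5, N7, N6. Three of them come from the chain and two from the alkyne. The nitrogen-nitrogen bond stays in the ring as a single bond. Every substituent keeps its atom: methoxy on C1, methyl on C4, methyl on N7, acetyl on N6. C5 keeps its two hydrogens and now stands between N7 and C4. Neither nitrogen carries a formal charge in the product. No atom leaves either: two molecules go in and one comes out, with every atom of both partners in it.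

How high is the saddle point on the way to this ring?

Each number in a solvent rests on single points at the gas-phase geometries, in electronic energy at B3LYP-D3(BJ)/def2-SVP, and is set against the gas phase; the barrier is counted from the complex of the two partners; up to 0.5 kcal/mol counts as about the same. In the calculation this step has a barrier of 11.1 kcal/mol in the gas phase. For acetonitrile, the conductor-like model lowers the barrier by 0.6 kcal/mol; SMD lowers it by 0.3 kcal/mol: the second counts as about the same as in the gas phase. For toluene, the conductor-like model lowers the barrier by 0.3 kcal/mol; SMD leaves it unchanged to the tenth of a kcal/mol: both count as about the same as in the gas phase. Acetonitrile and toluene leave the barrier about where the other does, 0.3 kcal/mol apart, both in the conductor-like model. The charges are IAO charges. The labelled atoms are C5, N7 and N6 of the three-atom chain and C1 and C4 of the alkyne; C5-C4 and N6-C1 form, C5-N7 drops to a single bond, and C4-C1 is triple on the left of the arrow and double on the right. Signs aside, the labelled atoms bear about as much charge at the transition state as at the reactant end of the path. Of every 100 steps computed alike whose labelled atoms bear about as much charge, signs aside, at the transition state, acetonitrile in the conductor-like model lowers the barrier in 51, leaves it about the same in 33 and raises it in 16: this step is one of the 51 with the lower barrier; in SMD acetonitrile leaves this step's barrier about the same.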